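`[H]/[O+:6]=[C-:2]\[C:9](C)(N)[CH:5]=C=C>>C=C=[CH:5]/[C:2]([OH:6])=[C:9](\C)N` Of the bond that the allenyl carbon makes to the carbon bearing the hydroxyl oxygen and the bond that it gives up at the carbon bearing methyl and amino groups, which has come furthest at the transition state? As drawn, the starting material is a hydroxycarbene, written with a positive oxygen and a negative carbon, attached to a quaternary carbon that holds a methyl group, an amino group and an allenyl group. The product is an enol with the allenyl group on the neighbouring carbon. C2-C5 forms and C9-C5 breaks.

Bond by bond, the Wiberg order (IAO basis, at B3LYP-D3(BJ)/def2-SVP) at the reactant end of the path, then at the transition state, then at the product end: C2-C5 0.02, 0.68, 1.11; C9-C5 0.96, 0.60, 0.01; C2-O6 1.58, 1.16, 1.02; C2-C9 0.95, 1.18, 1.57. C5 is the allene carbon that bears a hydrogen, and it is the end that both of these bonds share; in the calculation, of the bonds that form or break, C2-C5, which forms, has come furthest at the transition state, 61% of its change in bond order, and C9-C5, which breaks, least, 38%. A synchronicity of 1 would mean that the bonds that form or break (C2-C5 and C9-C5) have all gone through the same share of their change in bond order at the transition state; it is 0.77, and the bonds that only change their order are not counted in it. The transition state has a single imaginary frequency of 343i cm-1; of the stretching of the two forming and breaking bonds in that mode C9-C5 makes up the largest share, 56%.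

Again reactant end, transition state, product end of the path: the labelled atoms' IAO charges, at B3LYP-D3(BJ)/def2-SVP, in e: O6 -0.34, -0.45, -0.50; C2 -0.05, -0.01, 0.12; C5 -0.18, -0.14, -0.20; C9 0.10, 0.15, 0.09. O6 is the hydroxyl oxygen, bonded to C2 and to its hydrogen on both sides of the drawing, and the computed charges show that on the way to the transition state O6 has become more negative by 0.11 e: the largest such shift among the labelled atoms. O6 sits next to the C2-C5 bond, one atom away from C5, and it lies outside the three-membered ring of C2, C5 and C9. For the shift of the allenyl group from C9 to C2 the calculation gives a 26.5 kcal/mol barrier in electronic energy above the minimum at the reactant end of the path at ωB97M-V/def2-TZVP//B3LYP-D3(BJ)/def2-SVP in the gas phase.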